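`[Pd+:3]([c:6]1c(cccc1)/N=C1\SCC(C)(CN1C(SC)=S)C)(<-[OH:5][B-:1](O)(O)[c:2]1ccc(F)cc1)<-[P:4](C1CCCCC1)(C1CCCCC1)C1CCCCC1>>[Pd:3]([c:6]1c(/N=C2/N(CC(CS2)(C)C)C(=S)SC)cccc1)([c:2]1ccc(F)cc1)(<-[P:4](C1CCCCC1)(C1CCCCC1)C1CCCCC1)<-[OH:5][B:1](O)O`

We start at the far end, at the methyl group on sulfur of the dithiocarbamate. Its thiocarbonyl carbon sits on the ring nitrogen of a thiazine ring with two methyl groups on one carbon. The ring carbon between sulfur and that nitrogen carries the imine nitrogen, which leads to a benzene ring, and the neighbouring ring carbon, C6, is bonded to Pd3. Two donors complete the drawn metal. P4 belongs to tricyclohexylphosphine. The other donor is O5, a hydroxyl oxygen on B1, and B1 also holds two further hydroxyl groups and a para-fluorophenyl ring through C2. The drawing puts a positive charge on palladium and a negative charge on boron; both charges are gone at the end, where B1 holds only its three oxygens.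

The change drawn is a transmetalation from a bound boronate. The para-fluorophenyl ring is the group on the move. Pd3-C2 forms and C2-B1 breaks. Behind both energies and geometries stands a neural network potential named OrbMol v2. The drawing leaves us questions. Has C2 found the metal before the transfer begins? C2 already touches Pd3 at the start, though the drawing shows no bond between the two. Pd3-C2 is 2.33 Å in the starting form, 2.14 Å at the top of the barrier and 2.03 Å in the final form. C2-B1 is 1.66 Å in the starting form and 2.02 Å at the top of the barrier. The potential aims to copy ωB97M-V with def2-TZVPD. What happens to the oxygen bridge meanwhile? B1-O5 goes from 1.57 Å through 1.49 Å at the top of the barrier to 1.41 Å. Pd3-O5 is 2.13 Å in the starting form and 2.16 Å at the top of the barrier. The angle C2-Pd3-O5 moves from 67° through 77° at the top of the barrier to 91°. Do the other two ligands hold their places on the metal? Pd3-C6 is 1.98 Å at all three points. Pd3-P4 stands at 2.31 Å at the top of the barrier, against 2.25 Å in the starting form and 2.39 Å in the final form. How are the four groups arranged at the crossing point? At the top of the barrier C2 stands opposite P4, and O5 opposite C6. What does the crossing cost us? The zero is the starting minimum, in gas-phase electronic energy. We read a 10.1 kcal/mol barrier for this transfer. The barrier comes from one starting conformer. The second minimum sits 1.2 kcal/mol below the first, and we count a return barrier of 11.3 kcal/mol. No further arrangement of the groups round palladium was computed.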